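Student: In `C[C:6](=[C:2]=N)[CH2:3][C:4](=O)O>>[H]/N=[C:2](/[C:4](=O)O)[C:6](C)=[CH2:3]`, which bonds change, how far has each come at the saddle point, and how high is the barrier?

Tutor: Read the drawn structures before anything else. The reactant is `C[C:6](=[C:2]=N)[CH2:3][C:4](=O)O`. C6 carries a methyl group, a double bond to C2 and a single bond to the methylene carbon C3. C2 is the middle carbon of a cumulated unit, doubly bonded on its other side to a nitrogen that bears one hydrogen. C3 holds C4, the carbon of the carboxylic acid group. The product is `[H]/N=[C:2](/[C:4](=O)O)[C:6](C)=[CH2:3]`. There the acid group sits on C2, and C3 is a terminal methylene carbon.

Set the two drawings side by side and the list of changes is short. C4-C2 forms. C4-C3 breaks. C6-C3 rises to a double bond. C2-C6 drops to a single bond. The atoms C2, C6, C3 and C4 make up a ring of four atoms at the transition state.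

What would one say with no numbers at hand? The forecaster pictured C4 bridging C2 and C3 at the transition state. It reasoned that the carbonyl of the migrating group could assist the shift, and it thought that such a shift should be easier than that of a plain alkyl group. The forecaster argued that bending the linear cumulated unit into a small cyclic arrangement should be costly, so it expected the cost and the assistance to set the barrier between them. On the geometry, the forecaster expected the new bond to be long still, while the old bond should have stretched considerably. It reasoned that a stretched bond should have given up more of its order than a distant new bond has taken on, so the breaking bond should be the one further along. It guessed the breaking distance to be slightly shorter than the forming one.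

Now the saddle point itself. The calculation gives this comparison of the two distances: C4-C3 at the transition state, 1.98 Å, is longer than C4-C2, 1.94 Å. On the forming bond: the blind forecast of 2.05 Å for C4-C2 at the transition state came out 0.11 Å too long, which counts as a hit. On the breaking bond: the forecast of 1.95 Å for C4-C3 came out 0.03 Å too short, which counts as a hit.

A distance alone says nothing on how much of a bond is there, and for that a definition is needed: by bond order is meant the Wiberg bond order in the IAO basis, by charge the IAO charge, at B3LYP-D3(BJ)/def2-SVP on the data set's geometries. The calculation finds C4-C2 with a bond order of 0.44 at the transition state and C4-C3 with a bond order of 0.48. As shares of each bond's change: C4-C2 has made 48% of its change in bond order, and C4-C3 has made 50% of its change in bond order. On the two changing bonds: the blind forecast that C4-C3 would be further along than C4-C2 at the transition state does not hold: at the transition state, C4-C3 and C4-C2 are about equally far along. The two bonds of the carbon frame show C6-C3 with a bond order of 1.31 at the transition state and C2-C6 with a bond order of 1.43. On the position of the saddle point: the transition state is central.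

Only now the energies, and a convention goes with them: unless something else is named, an energy here is an electronic energy at B3LYP-D3/TZVP in the gas phase, and a barrier is counted from the reactant as the data set optimised it on its own. The saddle point and the energies, at B3LYP-D3/TZVP, come from the RGD1 data set, which assigned the saddle point to this reaction with a trained classifier and reports no path followed from it at a DFT level; ours, on the data set's geometries, are the bond orders and charges, at B3LYP-D3(BJ)/def2-SVP. For the climb the calculation gives a 76.0 kcal/mol barrier in electronic energy at B3LYP-D3/TZVP in the gas phase (above the reactant as the data set optimised it on its own). On the barrier: the blind forecast of 38.0 kcal/mol for the barrier in electronic energy at B3LYP-D3/TZVP in the gas phase (above the reactant as the data set optimised it on its own) came out 38.0 kcal/mol too low. For the two sides the calculation gives a reaction energy of -2.6 kcal/mol in electronic energy at B3LYP-D3/TZVP in the gas phase (between the molecules of the two sides, each as the data set optimised it on its own). For the way back the calculation gives a reverse barrier of 78.7 kcal/mol in electronic energy at B3LYP-D3/TZVP in the gas phase (above the product as the data set optimised it on its own).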